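Student: When someone quotes "the barrier" of a step, which number do they actually mean?

Tutor: Let us take one step and look. Here it is as drawn: `C[Si](C)(C)[N:3]=[N+:4]=[N-:1].Clc1ccc([C:6]#[CH:7])cc1>>C[Si](C)(C)[n:3]1[n:4][n:1][c:6](-c2ccc(Cl)cc2)[cH:7]1`. In the azide, N3 carries the trimethylsilyl group, N4 stands in the middle of the nitrogen chain and N1 ends it. In the alkyne, C6 carries the chlorophenyl ring and C7 carries a hydrogen. Two bonds form, N3-C7 and N1-C6, and the atoms N3, N4, N1, C6 and C7 end up in one ring of five atoms. As drawn, from left to right, this step is a 1,3-dipolar cycloaddition of an azide to an alkyne.

Now the questions. How high is the saddle point on the way to that ring? Does its height stay put when we pass from one kind of energy to the next, and if it moves, how far? What does the standard state do to a free energy?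

We need a starting value and a convention for it. Here, unless something else is named, an energy here is an electronic energy at ωB97M-V/def2-TZVP on geometries from B3LYP-D3(BJ)/def2-SVP in the gas phase and a barrier is counted from the complex of the two partners. The calculation gives this step a 28.0 kcal/mol barrier above the complex of the two partners, in electronic energy at ωB97M-V/def2-TZVP//B3LYP-D3(BJ)/def2-SVP in the gas phase. That bare electronic energy is where our walk begins. Zero-point energy is the next term, and with it the step shows a 27.8 kcal/mol barrier above the complex of the two partners, in electronic energy with zero-point energy at ωB97M-V/def2-TZVP//B3LYP-D3(BJ)/def2-SVP in the gas phase. Enthalpy comes next along the way, and the saddle point stands at a 26.9 kcal/mol barrier above the complex of the two partners, in enthalpy at ωB97M-V/def2-TZVP//B3LYP-D3(BJ)/def2-SVP in the gas phase. Then comes free energy, where the step has a 28.6 kcal/mol barrier above the complex of the two partners, in free energy (harmonic, 1 atm) at ωB97M-V/def2-TZVP//B3LYP-D3(BJ)/def2-SVP in the gas phase. How far has the barrier moved from the electronic value? The barrier, counted from the complex of the two partners, moves by 0.6 kcal/mol when free energy (harmonic, 1 atm) takes the place of electronic energy at B3LYP-D3(BJ)/def2-SVP in the gas phase: the two values count as about the same. The treatment of low modes is the next choice, and it gives a 28.5 kcal/mol barrier above the complex of the two partners, in free energy (low modes after Grimme, 1 atm) at ωB97M-V/def2-TZVP//B3LYP-D3(BJ)/def2-SVP in the gas phase.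

One term remains. The standard state of a free energy for dissolved species is the fixed reference concentration at which each species is counted. With that reference, the step has a 28.6 kcal/mol barrier above the complex of the two partners, in free energy (harmonic, 1 M) at ωB97M-V/def2-TZVP//B3LYP-D3(BJ)/def2-SVP in the gas phase. With the low modes treated as well, the step shows a 28.5 kcal/mol barrier above the complex of the two partners, in free energy (low modes after Grimme, 1 M) at ωB97M-V/def2-TZVP//B3LYP-D3(BJ)/def2-SVP in the gas phase.

So when someone quotes the barrier, ask which kind of energy, which zero and which standard state stand behind it. And where does the step lead?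

The step ends with a reaction energy that comes to -60.7 kcal/mol between the minima at the two ends of the path, in electronic energy at B3LYP-D3(BJ)/def2-SVP in the gas phase. The calculation finds a reaction energy that comes to -62.9 kcal/mol between the minima at the two ends of the path, in electronic energy at ωB97M-V/def2-TZVP//B3LYP-D3(BJ)/def2-SVP in the gas phase.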